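Seen on the page, the step is `CC[B:7](CC)[C@@H:3]1[CH:6]=[CH:4][CH:5]=[C:9]1C(F)F>>CC[B:7](CC)[C:9]1(C(F)F)[CH:3]=[CH:6][CH:4]=[CH:5]1`. The forecaster reasoned that a trivalent boron with an empty p orbital should walk easily around a diene. The step drawn here, read from left to right, is a [1,5]-sigmatropic shift of a boryl group around a cyclopentadiene ring.

The ring holds five carbons. In the reactant, B7 carries two ethyl groups and stands on C3, a ring carbon that also bears a hydrogen. C9 is the ring neighbour of C3, and it bears the difluoromethyl group. The drawing asks for two changes at boron: B7-C3 breaks and B7-C9 forms. The ring answers with a shift of its double bonds. C3-C6 rises to a double bond, as does C5-C4, while C9-C5 drops to a single bond, as does C4-C6.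

The forecaster pictured the boron bridged above the C3-C9 edge at the transition state. Its empty orbital would overlap with the allylic π system expected to develop as the old bond loosens. The forecaster reasoned that three-centre bonding would stabilise this bridge and keep the walk cheaper than a hydrogen or alkyl shift. The forecaster argued that the difluoromethyl group would withdraw electron density from the carbon that must accept the boron. It also expected the two ethyl groups to press against the difluoromethyl group in the product. The forecaster concluded that the product should lie somewhat above the reactant, and that the barrier should exceed that of an unsubstituted boryl walk.

For the geometry, the forecaster expected a symmetric bridge, with B7-C3 and B7-C9 both stretched beyond a normal boron-carbon single bond. It expected B7-C9 to be a little shorter than B7-C3. The forecaster judged that the transition state should be central.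

The calculation takes over here, and the height of the step is the opening question. For what comes next, the level is ωB97M-V/def2-TZVP//B3LYP-D3(BJ)/def2-SVP in the gas phase, the energies are given in electronic energy and a barrier is counted from the reactant at its lowest located minimum, unless something else is named. For the climb to the saddle point, the calculation gives a barrier of 6.9 kcal/mol at ωB97M-V/def2-TZVP//B3LYP-D3(BJ)/def2-SVP in the gas phase, in electronic energy, above the reactant at its lowest located minimum. The blind forecast of 13.0 kcal/mol for the barrier in electronic energy above the reactant at its lowest located minimum at ωB97M-V/def2-TZVP//B3LYP-D3(BJ)/def2-SVP in the gas phase proved 6.1 kcal/mol too high.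

The two boron-carbon bonds are the next subject, beginning with the bond that is lost. The optimised path opens with B7-C3 measuring 1.63 Å at the reactant end of the path, and the saddle point has B7-C3 measuring 1.78 Å at the transition state. The forecast of 2.08 Å for B7-C3 proved 0.30 Å too long.

The bond that forms is traced from the other end of the path. The path closes with B7-C9 measuring 1.63 Å at the product end of the path, and the saddle point has B7-C9 measuring 1.81 Å at the transition state. The forecast of 2.02 Å for B7-C9 proved 0.21 Å too long.

Electron bookkeeping comes next: the bond orders are of Wiberg's kind, in the IAO basis and the charges are IAO charges, at B3LYP-D3(BJ)/def2-SVP. The migrating boron shows 0.36 e on B7 at the reactant end of the path and 0.27 e on B7 at the transition state. The ring carbon that it leaves shows -0.23 e on C3 at the reactant end of the path and -0.19 e on C3 at the transition state. The ring carbon that receives it shows -0.04 e on C9 at the reactant end of the path and -0.09 e on C9 at the transition state.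

Around the ring, the saddle point holds a bond order of 1.28 for C3-C6 and a bond order of 1.46 for C5-C4. The two ring bonds bound for single character stand at a bond order of 1.26 for C9-C5 and a bond order of 1.43 for C4-C6. At boron, the same structure has a bond order of 0.50 for B7-C9 and a bond order of 0.55 for B7-C3.

How far have the two boron bonds come along the path? B7-C9 has covered 56% of the way to its product bond order, and B7-C3 has covered 42% of the way to its product bond order. On average the two forming and breaking bonds stand at 49% of their change in bond order. The blind forecast that the transition state would be central holds: the transition state is central.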